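What could the forecaster see, and what not? It had the structures, the bonds that change, and the level and medium of the calculation, and it had no number at all. The drawing it worked from is `COc1ccc([C:1]#[N+:8][N-:7]C)cc1.C[C:9]#[CH:5]>>COc1ccc(-[c:1]2[n:8][n:7](C)[cH:5][c:9]2C)cc1`. As drawn, from left to right, this step is a 1,3-dipolar cycloaddition of a nitrile imine to an alkyne. Partner A is `C[N-:7][N+:8]#[C:1]c1ccc(OC)cc1`, which bears C1, N7 and N8, and partner B is `[CH:5]#[C:9]C`, which bears C5 and C9.

What can be read off that drawing with certainty? In partner A, C1 carries the methoxyphenyl group and is triply bonded to N8, and N7 carries a methyl group. In partner B, C9 carries a methyl group, C5 carries the hydrogen, and a triple bond joins the two. The new bonds are C1-C9 and N7-C5, and they close a five-membered ring of C1, N8, N7, C5 and C9. The drawing fixes which atoms meet. It leaves open how much the meeting costs and how the saddle point looks. A forecast from structures alone can commit to a height, to two distances and to a place along the path, and each of these claims can be tested on its own.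

The forecaster reasoned that C1 would meet the methyl-bearing end of the alkyne, where the orbital match should be weaker. It expected a barrier raised by that cost over the opposite orientation of partner B. The forecaster expected N7-C5 to be the shorter of the two forming distances at the transition state and C1-C9 the longer, because C5 looked the open end. The forecaster inferred an early transition state from the strongly exothermic closure of the ring. Both forming bonds should then still be long next to their final lengths.

Each claim needs its own number, and the height comes first. The level is ωB97M-V/def2-TZVP//B3LYP-D3(BJ)/def2-SVP in the gas phase, the energies are given in electronic energy and a barrier is counted from the complex of the two partners, unless something else is named. The calculation gives a 13.7 kcal/mol barrier at ωB97M-V/def2-TZVP//B3LYP-D3(BJ)/def2-SVP in the gas phase, in electronic energy, above the complex of the two partners. The blind forecast of 17.0 kcal/mol for the barrier in electronic energy above the complex of the two partners at ωB97M-V/def2-TZVP//B3LYP-D3(BJ)/def2-SVP in the gas phase lies 3.3 kcal/mol over the calculated value. And the whole step? It comes with a -105.3 kcal/mol reaction energy at ωB97M-V/def2-TZVP//B3LYP-D3(BJ)/def2-SVP in the gas phase, in electronic energy, between the minima at the two ends of the path.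

Where, then, do the atoms stand at the saddle point? The optimised structure has C1-C9 at 2.40 Å at the transition state. The forecast of 2.40 Å for C1-C9 is exactly the calculated value and counts as a hit. For the other forming bond, the same structure has N7-C5 at 2.34 Å. The forecast of 2.20 Å for N7-C5 is 0.14 Å shorter than the calculated value and counts as a hit. What is the yardstick for these distances? The product supplies it, with C1-C9 at 1.43 Å at the product end of the path and N7-C5 at 1.36 Å.

A distance is only one measure of a bond, and a second one is needed. Charges are IAO charges and bond orders are Wiberg bond orders in the IAO basis, at B3LYP-D3(BJ)/def2-SVP. The forming bonds appear as C1-C9 with a bond order of 0.20 at the transition state and N7-C5 with a bond order of 0.21. What of the multiple bonds drawn in the partners? The computed structure has C1-N8 with a bond order of 2.01 and C9-C5 with a bond order of 2.63.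

Does charge pass between the partners at all? Partner A has given up 0.05 e of charge at the transition state, and partner B has taken up 0.05 e of charge at the transition state. Does it show on a single atom? The reactant end has a charge of -0.29 e on N7 at the reactant end of the path, and the saddle point has a charge of -0.20 e on N7 at the transition state. Which pairing of frontier orbitals lies closer? The gap from the HOMO of partner B to the LUMO of partner A at B3LYP-D3(BJ)/def2-SVP, 6.2 eV, is smaller than the gap from the HOMO of partner A to the LUMO of partner B at B3LYP-D3(BJ)/def2-SVP, 7.0 eV.

One question remains: how does the path run, and where on it does the saddle point stand? The path runs in one stage. At the transition state, N7-C5 and C1-C9 are about equally far along, with a synchronicity of 1.00 at the transition state. The two forming bonds have made 16% of their change in bond order on average at the transition state. The blind forecast that the transition state would be early holds: the transition state is early.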